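`CC[C:9]#[N+:7][CH2-:4].CC(=O)O[CH:8]=[CH2:6]>>CC[C:9]1=[N:7][CH2:4][C@@H:8](OC(C)=O)[CH2:6]1`

`CC[C:9]#[N+:7][CH2-:4].C[Se][CH:8]=[CH2:6]>>CC[C:9]1=[N:7][CH2:4][C@H:8]([Se]C)[CH2:6]1`

Taken from left to right as drawn, each of the two reactions is a 1,3-dipolar cycloaddition of a nitrile ylide to an alkene.

The single change between the two structures is the group on C8: the acetoxy member has an acetoxy group there, bonded through oxygen, and the methylseleno member has a methylseleno group, bonded through selenium. The left-hand side of each reaction holds two separate molecules. The nitrile ylide is a chain of three heavy atoms, C4, N7 and C9, with a negative charge on the methylene carbon C4, a positive charge on N7, a triple bond from N7 to C9, and an ethyl group on C9. The alkene has a methylene end, C6, double-bonded to C8. The right-hand side of each reaction holds one molecule with a five-membered ring, made of C9, N7, C4, C8 and C6. Two new bonds close that ring: C9-C6 forms, and C4-C8 forms. No bond breaks outright. C6-C8 drops to a single bond, the triple bond between the nitrogen and C9 is a double bond on the right-hand side, and both formal charges are gone. On both sides the changed group sits directly on C8, an atom whose bonds change, and on the right-hand side C8 is a ring carbon between C4 and C6.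

A reaction energy is, for both members, the difference between the separate, relaxed molecules of the two sides, left-hand side subtracted from right-hand side; the same structures, those optimised at B3LYP-D3(BJ)/def2-SVP, are used at both levels; lower means further towards the negative; at 1.0 kcal/mol or less apart, two reaction energies are too close to call; neither the kind of energy nor the medium changes: each number is an electronic reaction energy in the gas phase.

At B3LYP/def2-SVP the reaction energy of the acetoxy member is -66.7 kcal/mol and that of the methylseleno member -64.3 kcal/mol, so that the acetoxy member lies 2.4 kcal/mol lower.

The acetoxy member has a reaction energy of -72.9 kcal/mol at B3LYP-D3(BJ)/def2-SVP, the methylseleno member one of -72.5 kcal/mol; neither is named as the lower, since 0.4 kcal/mol is too close to call.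

Subtracting the acetoxy member's reaction energy from the methylseleno member's gives the energy of a formal exchange: the methylseleno member's reaction forwards, the acetoxy member's backwards.

The acetoxy member's reaction energy shifts by -6.2 kcal/mol between B3LYP/def2-SVP and B3LYP-D3(BJ)/def2-SVP; the methylseleno member's shifts by -8.2 kcal/mol: the difference goes from +2.4 kcal/mol to +0.4 kcal/mol, a change of 2.0 kcal/mol.

The count for this class covers 328 pairs built from 315 reactions: this change of level shifts a reaction energy by 7.4 kcal/mol and the difference within a pair by 0.7 kcal/mol, median sizes; in eight pairs out of ten the difference changes by at most 1.3 kcal/mol; ranking is possible at B3LYP/def2-SVP for 192 pairs: at B3LYP-D3(BJ)/def2-SVP the ranking comes out the same in 170, opposite in 2, too close to call in 20; this pair is one of the pairs counted for the class.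

Looking ahead to the next pair of this class, estimate the difference at B3LYP-D3(BJ)/def2-SVP by the one at B3LYP/def2-SVP; eight times out of ten the two lie within 1.3 kcal/mol; the lower member stays the lower in 170 of 192 pairs that can be ranked; a difference changes by 0.7 kcal/mol in the median, a reaction energy on its own shifts by 7.4 kcal/mol: at least twice as much; agreement between the two settings is counted; the accuracy of either level is a separate matter.

For this pair the rule is off by 2.0 kcal/mol, a miss outside the 1.3 kcal/mol that covers eight pairs in ten; and a ranking is possible at B3LYP/def2-SVP (the acetoxy member lower) but not at B3LYP-D3(BJ)/def2-SVP.

How often such an estimate holds was counted on some computed cases of the class; for further cases it may hold less often.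

The reaction energies are better taken from ωB97M-V/def2-TZVP, which on the same geometries gives -80.3 kcal/mol for the acetoxy member and -78.7 kcal/mol for the methylseleno member. By those values the acetoxy member has the lower reaction energy.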